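In `C[C@@H:3]1[CH:1]=[C:6](Cl)[CH2:2][C:4]1=[O:7]>>C/[CH:3]=[CH:1]/[C:6](Cl)=[CH2:2].[C-:4]#[O+:7]`, two bonds have to break, C3-C4 and C2-C4, and both of them end at the carbonyl carbon C4. The bonds to be made are bonds already present between the same atoms. C3-C1 rises to a double bond, and C6-C2 rises to a double bond. C1-C6 drops to a single bond. C4-O7, drawn double in the ketone, is drawn triple in the small product.

As drawn, from left to right, this step is a cheletropic loss of carbon monoxide from a cyclic ketone to a diene.

The ketone as drawn is a five-membered ring of C3, C1, C6, C2 and C4. C3 carries the methyl group, C6 carries the chlorine, and C2 is the ring's methylene carbon. Both substituents stay where they are in the open chain, which runs from the methylene end C2 through C6 and C1 to C3.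

The saddle point of this step and the minima on both sides were optimised at B3LYP-D3(BJ)/def2-SVP. Every other level here is a single point on those geometries. Two questions are open. How high is the barrier at the level of the geometry? And how far does the number differ from one level to the next?

The first question needs an energy. What follows is electronic energy at B3LYP-D3(BJ)/def2-SVP in the gas phase wherever nothing else is named, with each barrier counted from the reactant at its lowest located minimum. For the loss of carbon monoxide from the ring, the calculation gives a barrier in electronic energy above the reactant at its lowest located minimum at B3LYP-D3(BJ)/def2-SVP in the gas phase that comes to 51.6 kcal/mol. The whole step, from the ketone to its two products, carries a 26.3 kcal/mol reaction energy in electronic energy between the separate, relaxed molecules of the two sides at B3LYP-D3(BJ)/def2-SVP in the gas phase.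

The next level changes the basis set and keeps the rest of the name. What does B3LYP-D3(BJ)/6-31G(d) give for this saddle point?

On those same geometries, the step has a barrier in electronic energy above the reactant at its lowest located minimum at B3LYP-D3(BJ)/6-31G(d)//B3LYP-D3(BJ)/def2-SVP in the gas phase that comes to 49.8 kcal/mol. Beside it stands a 26.7 kcal/mol reaction energy in electronic energy between the separate, relaxed molecules of the two sides at B3LYP-D3(BJ)/6-31G(d)//B3LYP-D3(BJ)/def2-SVP in the gas phase. As a shift, going from B3LYP-D3(BJ)/def2-SVP to B3LYP-D3(BJ)/6-31G(d)//B3LYP-D3(BJ)/def2-SVP, in electronic energy in the gas phase, lowers the barrier, counted from the reactant at its lowest located minimum, by 1.8 kcal/mol.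

The basis set stays for the next level, and the dispersion term is gone from the name. What comes out at B3LYP/6-31G(d)?

For the ketone and its saddle point, the answer is a barrier in electronic energy above the reactant at its lowest located minimum at B3LYP/6-31G(d)//B3LYP-D3(BJ)/def2-SVP in the gas phase that comes to 50.3 kcal/mol. The two sides of the step are separated by a 22.8 kcal/mol reaction energy in electronic energy between the separate, relaxed molecules of the two sides at B3LYP/6-31G(d)//B3LYP-D3(BJ)/def2-SVP in the gas phase. Measured from the geometry's own level, going from B3LYP-D3(BJ)/def2-SVP to B3LYP/6-31G(d)//B3LYP-D3(BJ)/def2-SVP, in electronic energy in the gas phase, lowers the barrier, counted from the reactant at its lowest located minimum, by 1.3 kcal/mol.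

One level remains, with another functional and another basis set in its name. What does ωB97X-D/def2-TZVP say about the same structures?

Here the calculation arrives at a barrier in electronic energy above the reactant at its lowest located minimum at ωB97X-D/def2-TZVP//B3LYP-D3(BJ)/def2-SVP in the gas phase that comes to 56.1 kcal/mol. The step as a whole has a 25.1 kcal/mol reaction energy in electronic energy between the separate, relaxed molecules of the two sides at ωB97X-D/def2-TZVP//B3LYP-D3(BJ)/def2-SVP in the gas phase. The last shift settles the second question for this level: going from B3LYP-D3(BJ)/def2-SVP to ωB97X-D/def2-TZVP//B3LYP-D3(BJ)/def2-SVP, in electronic energy in the gas phase, raises the barrier, counted from the reactant at its lowest located minimum, by 4.5 kcal/mol.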